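`COc1cccc(/[C:6]([CH:9]=[CH2:4])=[CH:8]/[CH:2]=[C:1]=O)c1`

Start with the bonds that have to be made and broken: they lie among C1, C2, C4, C6, C8 and C9 in `COc1cccc(/[C:6]([CH:9]=[CH2:4])=[CH:8]/[CH:2]=[C:1]=O)c1>>COc1cccc([C:6]2=[CH:9][CH2:4][C:1](=O)[CH:2]=[CH:8]2)c1`.

As drawn, from left to right, this step is a six-electron ring closure of a dienylketene to a cyclohexa-2,4-dienone.

What do you have on the left? An open-chain ketene, whose chain runs from the ketene carbon C1 through C2, C8, C6 and C9 to the methylene end C4. Its carbon-carbon double bonds are C1-C2, C8-C6 and C9-C4. Across C8-C6, how do the two arms stand? As drawn, C2 and C9 lie on the same side, and the aryl ring lies on the opposite side from C2.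

And on the right? A cyclic ketone: one six-membered carbocycle, with an oxygen double-bonded to a ring carbon and the aryl ring as its substituent.

Which bond is new? C1-C4 forms, and this bond closes the ring. Which bonds are gone? You will find no bond lost outright on the product side. Instead, C1-C2 drops to a single bond, C8-C6 drops to a single bond, and C9-C4 drops to a single bond. C2-C8 rises to a double bond, and C6-C9 rises to a double bond.

What sits at the reacting atoms? C1 bears the oxygen, as a ketene carbon on the left and a ketone carbon on the right. C4 is a terminal methylene on the left and a ring methylene on the right. C2, C8 and C9 each carry one hydrogen. C6 carries the aryl ring, which has a methoxy group meta to C6.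

The class is one in which one molecule becomes another; for both reaction energies the reactant side's energy is taken off the product side's: a difference between the minima at the two ends of the path; the level is B3LYP-D3(BJ)/def2-SVP in the gas phase, for geometries and harmonic frequencies too; free energies are for ideal gases at 298.15 K, each species at 1 atm. This step has an electronic reaction energy of -28.5 kcal/mol; in free energy it stands at -25.6 kcal/mol: a correction of +2.9 kcal/mol. +1.8 kcal/mol is the entropy term by itself: with the count of molecules unchanged, translation carries over and rotation nearly so; the remaining +1.1 kcal/mol of the correction comes from zero-point energy and thermal enthalpy. Over all 550 computed steps in which one molecule becomes another, whatever their class, none larger than 23 non-hydrogen atoms, the corrections have their median at +0.7 kcal/mol; -1.8 kcal/mol to +3.6 kcal/mol holds four in five; so a step of no known class is estimated by its electronic reaction energy plus 0.7 kcal/mol, with 2.9 kcal/mol as the margin. For the 67 steps counted in this class alone the correction has a median of +2.8 kcal/mol and spans +2.4 kcal/mol to +3.3 kcal/mol in four cases of five; this step lies inside that range. Knowing the class sharpens the estimate: add 2.8 kcal/mol to the electronic reaction energy of a further step to reach the one in free energy, margin 0.5 kcal/mol (how far that range reaches from its median); such a margin covers the correction alone and says nothing of how accurate either reaction energy is. For this step the count of molecules alone leads to -27.8 kcal/mol, the calculation to -25.6 kcal/mol: a gap of 2.2 kcal/mol, inside the count's margin of 2.9 kcal/mol. The class's rule yields -28.5 kcal/mol plus 2.8 kcal/mol, that is -25.7 kcal/mol, and leaves 0.1 kcal/mol to the computed -25.6 kcal/mol: inside the class's margin of 0.5 kcal/mol; here the class's rule comes nearer.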